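Begin with the frontier orbitals of the two molecules in front of you. Partner A is `CC(=O)/[N:2]=[C:3](\[S-])[NH+:4]1CCCC1`, which bears N2, C3, N4 and H4, and partner B is `[OH2:5]`, which bears H5 and O5. Where do the orbitals of partner A lie? The calculation places the HOMO of partner A at -6.3 eV at B3LYP-D3(BJ)/ma-def2-SVP (with p functions on hydrogen) and the LUMO of partner A at -1.1 eV at B3LYP-D3(BJ)/ma-def2-SVP (with p functions on hydrogen). And partner B? Here you have the HOMO of partner B at -8.8 eV at B3LYP-D3(BJ)/ma-def2-SVP (with p functions on hydrogen) and the LUMO of partner B at 1.2 eV at B3LYP-D3(BJ)/ma-def2-SVP (with p functions on hydrogen). Now pair each occupied orbital with the empty orbital of the other molecule: the gap from the HOMO of partner A to the LUMO of partner B at B3LYP-D3(BJ)/ma-def2-SVP (with p functions on hydrogen), 7.6 eV, and the gap from the HOMO of partner B to the LUMO of partner A at B3LYP-D3(BJ)/ma-def2-SVP (with p functions on hydrogen), 7.7 eV, are about the same. Which way, then, does charge travel? Keep that question open while you read the drawing.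

The reaction as drawn is `CC(=O)/[N:2]=[C:3](\[S-])[NH+:4]1CCCC1.[OH2:5]>>CC(=O)[NH:2][C:3](=S)[N:4]1CCCC1.[OH2:5]`. As drawn, from left to right, this step is a proton transfer step of an addition of a nitrogen nucleophile to a heterocumulene (the proton moves in the zwitterion over one relay molecule).

What can you read off the structures? Partner A holds a five-membered ring. Its ring nitrogen is N4, which bears H4 and a positive charge. C3 links N4 to N2 and carries a negatively charged sulfur, and N2 bears the acetyl group. Two bonds form, H4-O5 and N2-H5, and two break, H4-N4 and O5-H5. N2-C3 drops to a single bond, and the bond from C3 to sulfur rises to a double bond. Partner B thus hands H5 to N2 and takes H4 from N4.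

How long are those four bonds at the transition state? The optimised structure has a single imaginary frequency of 694i cm-1 and H4-O5 at 1.46 Å and N2-H5 at 1.18 Å and H4-N4 at 1.13 Å and O5-H5 at 1.35 Å at the transition state. How far has each bond come? Bond orders are Wiberg bond orders in the IAO basis and charges are IAO charges, at B3LYP-D3(BJ)/ma-def2-SVP (with p functions on hydrogen). Take H5 to begin with: N2-H5 has covered 66% of the way to its product bond order at the transition state, and O5-H5 has covered 64% of the way to its product bond order. N2-H5 and O5-H5 are about equally far along at the transition state. What about H4? Here H4-O5 has covered 22% of the way to its product bond order at the transition state, and H4-N4 has covered 20% of the way to its product bond order. Comparing the two protons, at the transition state, N2-H5 is further along than H4-N4. Where between reactant and product does this structure lie? On average the four forming and breaking bonds stand at 43% of their change in bond order at the transition state, and this is a central transition state.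

Back to the charge question. Partner A has given up 0.23 e of charge at the transition state, and partner B has taken up 0.23 e of charge at the transition state.

Now for the energies. Unless something else is named, an energy here is an electronic energy at ωB97M-V/def2-TZVP on geometries from B3LYP-D3(BJ)/ma-def2-SVP (with p functions on hydrogen) in a conductor-like polarizable continuum model of water and a barrier is counted from the separated molecules; the geometries were optimised in that medium too. What does it cost to bend each partner into shape? The electronic distortion energy of partner B at B3LYP-D3(BJ)/ma-def2-SVP (with p functions on hydrogen) in a conductor-like polarizable continuum model of water, 41.4 kcal/mol, is larger than that of partner A, 9.6 kcal/mol. And what do the bent partners get from each other? The calculation finds an electronic interaction energy of -46.4 kcal/mol between the two distorted partners at the transition state at B3LYP-D3(BJ)/ma-def2-SVP (with p functions on hydrogen) in a conductor-like polarizable continuum model of water.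

How high is the barrier? You arrive at an 8.0 kcal/mol barrier at ωB97M-V/def2-TZVP//B3LYP-D3(BJ)/ma-def2-SVP (with p functions on hydrogen) in a conductor-like polarizable continuum model of water, in electronic energy, above the separated molecules. And where does the step end? It ends with a reaction energy of -20.4 kcal/mol at ωB97M-V/def2-TZVP//B3LYP-D3(BJ)/ma-def2-SVP (with p functions on hydrogen) in a conductor-like polarizable continuum model of water, in electronic energy, between the separate, relaxed molecules of the two sides.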